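Which bonds have to be made and which broken, by their atom labels? You read them off the reaction as drawn: `C/[N+:4]([CH2-:8])=[CH:1]\C#N.CO[CH:2]=[CH2:3]>>CO[C@H:2]1[CH2:8][N:4](C)[C@@H:1](C#N)[CH2:3]1`. As drawn, from left to right, this step is a 1,3-dipolar cycloaddition of an azomethine ylide to an alkene. What does the first molecule bring? `[CH2-:8]/[N+:4](C)=[CH:1]/C#N` is the ylide: N4 carries a formal plus charge and a methyl group, C8 is a methylene end with the formal minus charge, and C1, double-bonded to N4, holds one hydrogen and the cyano group. And the second? `[CH2:3]=[CH:2]OC` is the alkene: C2 holds the methoxy group and one hydrogen, and C3 is its terminal methylene. Now the bonds you asked about. Two bonds form, C1-C3 and C8-C2, each a new bond from an end of the ylide to an end of the alkene. No bond is lost outright: C3-C2 drops to a single bond, and the double bond of the ylide becomes a single bond too. What do you get? The product `CO[C@@H:2]1[CH2:3][C@H:1](C#N)[N:4](C)[CH2:8]1` is a neutral five-membered ring, with N4 between C1 and C8. C1 and C2 are the two stereocentres of that drawn product. Barriers are told in electronic energy, at B3LYP-D3(BJ)/def2-SVP; every barrier is taken from the separated molecules; the geometries are those optimised in the gas phase, and a solvent model enters by single-point energies on them. This step has a barrier of 4.6 kcal/mol in the gas phase and one of 6.5 kcal/mol in a conductor-like polarizable continuum model of toluene: a change of +1.9 kcal/mol. With 112 steps of this class counted, eight of ten shifts lie from +1.0 kcal/mol to +1.9 kcal/mol, around a median of +1.3 kcal/mol; this step belongs to those counted and lies at the upper edge of that span. Where a further step of this class comes in, the barrier in the conductor-like model of toluene is estimated as the one in the gas phase plus 1.3 kcal/mol; the margin that goes with the estimate is 0.6 kcal/mol, the span's greatest distance from the median; no error of a continuum model is in that margin, only the spread of the shift. This step's barrier by the rule is 4.6 kcal/mol plus 1.3 kcal/mol, which is 5.9 kcal/mol; in the conductor-like model of toluene the calculation finds 6.5 kcal/mol; the two lie 0.6 kcal/mol apart, inside the margin; without the 1.3 kcal/mol of the rule the gap is 1.9 kcal/mol.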